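`C[O:2][C:6][CH2:3]c1ccco1`

Student: When someone quotes "the barrier" of a step, what exactly is that number, given that one saddle point can be quoted in several ways?

Tutor: Let us take one step and stay with it, starting from the drawing. The reacting carbon C6 has two neighbours on the left: the methoxy oxygen O2 and C3. C3 carries H3, a second hydrogen and a furan ring. The step as drawn is `C[O:2][C:6][CH2:3]c1ccco1>>C[O:2]/[CH:6]=[CH:3]\c1ccco1`. Reading the two sides against each other, H3 moves from C3 to C6: H3-C6 forms and H3-C3 breaks, in the same step. C3-C6 rises to a double bond, and the methoxy group and the furan ring stay on their carbons. The step drawn here, read from left to right, is a 1,2-shift of hydrogen in a singlet carbene.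

That much comes from the drawing. What it leaves open is a set of questions. How high is the saddle point above the reactant? How far does the figure move from one kind of energy to the next? How far does it move when the same geometries go to another level of theory? A quoted barrier names a saddle point, a kind of energy, a zero, a level and a medium.

We fix the ground rules before any figure: barriers are counted from the reactant at its lowest located minimum; unless something else is named they are given in electronic energy, in the gas phase, at ωB97M-V/def2-TZVP//B3LYP-D3(BJ)/def2-SVP. On that footing the calculation arrives at an 18.9 kcal/mol barrier in electronic energy above the reactant at its lowest located minimum at ωB97M-V/def2-TZVP//B3LYP-D3(BJ)/def2-SVP in the gas phase. Everything that comes next starts from this bare number.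

Count the zero-point energy at both ends, and the step has a 16.9 kcal/mol barrier in electronic energy with zero-point energy above the reactant at its lowest located minimum at ωB97M-V/def2-TZVP//B3LYP-D3(BJ)/def2-SVP in the gas phase. Going from electronic energy to electronic energy with zero-point energy at B3LYP-D3(BJ)/def2-SVP in the gas phase lowers the barrier, counted from the reactant at its lowest located minimum, by 2.0 kcal/mol.

The next kind is enthalpy. The enthalpy of activation is the enthalpy of the saddle point minus that of the reactant, each being the electronic energy with the zero-point energy, the thermal energy and a pressure-volume term. For this saddle point the calculation has a 16.6 kcal/mol barrier in enthalpy above the reactant at its lowest located minimum at ωB97M-V/def2-TZVP//B3LYP-D3(BJ)/def2-SVP in the gas phase. Going from electronic energy to enthalpy at B3LYP-D3(BJ)/def2-SVP in the gas phase lowers the barrier, counted from the reactant at its lowest located minimum, by 2.3 kcal/mol.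

Free energy comes next, and here the calculation places a 17.9 kcal/mol barrier in free energy (harmonic, 1 atm) above the reactant at its lowest located minimum at ωB97M-V/def2-TZVP//B3LYP-D3(BJ)/def2-SVP in the gas phase. Going from electronic energy to free energy (harmonic, 1 atm) at B3LYP-D3(BJ)/def2-SVP in the gas phase moves the barrier, counted from the reactant at its lowest located minimum, by 1.0 kcal/mol, which counts as about the same. A different handling of the low modes brings a 17.4 kcal/mol barrier in free energy (low modes after Grimme, 1 atm) above the reactant at its lowest located minimum at ωB97M-V/def2-TZVP//B3LYP-D3(BJ)/def2-SVP in the gas phase. Going from electronic energy to free energy (low modes after Grimme, 1 atm) at B3LYP-D3(BJ)/def2-SVP in the gas phase lowers the barrier, counted from the reactant at its lowest located minimum, by 1.5 kcal/mol.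

The last choice here is the standard state. With the harmonic modes, that choice leaves a 17.9 kcal/mol barrier in free energy (harmonic, 1 M) above the reactant at its lowest located minimum at ωB97M-V/def2-TZVP//B3LYP-D3(BJ)/def2-SVP in the gas phase. The companion figure is a 17.4 kcal/mol barrier in free energy (low modes after Grimme, 1 M) above the reactant at its lowest located minimum at ωB97M-V/def2-TZVP//B3LYP-D3(BJ)/def2-SVP in the gas phase.

Now keep the geometries and change the level of theory. On the geometries optimised at B3LYP-D3(BJ)/def2-SVP, the saddle point's and those of the minima on both sides, the barrier in electronic energy above the reactant at its lowest located minimum in the gas phase comes to 16.6 kcal/mol at B3LYP-D3(BJ)/def2-SVP, 18.7 kcal/mol at B3LYP/6-31G(d), 15.2 kcal/mol at PBE0-D3(BJ)/def2-SVP, 17.7 kcal/mol at ωB97X-D/def2-SVP and 18.9 kcal/mol at ωB97M-V/def2-TZVP. Pair by pair, set against B3LYP-D3(BJ)/def2-SVP, B3LYP/6-31G(d)//B3LYP-D3(BJ)/def2-SVP raises the barrier, counted from the reactant at its lowest located minimum, by 2.1 kcal/mol, both in electronic energy in the gas phase. Set against B3LYP-D3(BJ)/def2-SVP, PBE0-D3(BJ)/def2-SVP//B3LYP-D3(BJ)/def2-SVP lowers the barrier, counted from the reactant at its lowest located minimum, by 1.4 kcal/mol, both in electronic energy in the gas phase. Set against B3LYP-D3(BJ)/def2-SVP, ωB97X-D/def2-SVP//B3LYP-D3(BJ)/def2-SVP raises the barrier, counted from the reactant at its lowest located minimum, by 1.1 kcal/mol, both in electronic energy in the gas phase.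

That leaves the question of where the step leads, once past the saddle point. The step ends with a reaction energy of -48.9 kcal/mol in electronic energy between the minima at the two ends of the path at B3LYP-D3(BJ)/def2-SVP in the gas phase. The path has a reaction energy of -43.5 kcal/mol in electronic energy between the minima at the two ends of the path at ωB97M-V/def2-TZVP//B3LYP-D3(BJ)/def2-SVP in the gas phase.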